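`O=[C:5]=[CH:2]Br.C1COC([CH:3]=[O:8])O1>>O=[C:5]1[C@H:2](Br)[C@@H:3](C2OCCO2)[O:8]1`

`O=[C:5]=[CH:2]Br.FC(F)[CH:3]=[O:8]>>O=[C:5]1[C@H:2](Br)[C@@H:3](C(F)F)[O:8]1`

Each of the two reactions drawn here, read from left to right, is a [2+2] cycloaddition of a ketene with a carbonyl compound to a beta-lactone.

Same in both, the 1,3-dioxolan-2-yl member and the difluoromethyl member: the ketene partner is bromoketene, with C5 its carbonyl carbon and C2 the carbon carrying the bromine and one hydrogen. The other partner is an aldehyde each time, with C3 the aldehyde carbon and O8 its oxygen. Two bonds form, C2-C3 and C5-O8, and no bond breaks as drawn. C2-C5 drops to a single bond, and C3-O8 drops to a single bond. The one group changed sits directly on C3, an atom of the new C2-C3 bond. In the 1,3-dioxolan-2-yl member that group is a saturated five-membered ring with two oxygens, attached through the ring carbon between those oxygens. In the difluoromethyl member it is a single carbon bearing two fluorines and one hydrogen. Each group comes through intact from aldehyde to product. Each product has a four-membered ring of three carbons and one oxygen. In that ring, C5 is the lactone carbonyl carbon, O8 the ring oxygen, C2 holds the bromine and C3 holds the changed group, with C2 and C3 both drawn as stereocentres.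

A gap is called only where it is larger than 1.0 kcal/mol; both members' barriers are counted from the separated molecules; every barrier below is an electronic energy in the gas phase; both levels are asked on one set of geometries, optimised at B3LYP-D3(BJ)/def2-SVP. At M06-2X/def2-TZVP the calculation gives 17.0 kcal/mol for the 1,3-dioxolan-2-yl member and 18.3 kcal/mol for the difluoromethyl member; the gap is 1.3 kcal/mol, and the lower barrier is the 1,3-dioxolan-2-yl member's. At ωB97M-V/def2-TZVP, the 1,3-dioxolan-2-yl member has a barrier of 15.7 kcal/mol and the difluoromethyl member one of 17.3 kcal/mol; between the two lies a gap of 1.6 kcal/mol, the 1,3-dioxolan-2-yl member being the lower. With the change of level the 1,3-dioxolan-2-yl member's barrier moves by -1.3 kcal/mol and the difluoromethyl member's by -1.0 kcal/mol; with its sign, as the difluoromethyl member's barrier less the 1,3-dioxolan-2-yl member's, the gap reads +1.3 kcal/mol and then +1.6 kcal/mol: a move of 0.3 kcal/mol. Taking the counted pairs of the class together, 461 pairs of 357 reactions, the same change of level moves a barrier by 1.0 kcal/mol in the median and a pair's gap by 0.2 kcal/mol, sizes without sign; eight of ten gaps move by 0.6 kcal/mol or less; the order that is called at M06-2X/def2-TZVP, in 335 pairs, stands at ωB97M-V/def2-TZVP in 322, is turned round in none and is too close to call in 13; the count holds this pair too. When a further pair of the class is taken up, take the gap at M06-2X/def2-TZVP as the estimate of the gap at ωB97M-V/def2-TZVP, usually to within 0.6 kcal/mol; against a gap's 0.2 kcal/mol, a barrier's own median move is 1.0 kcal/mol: twice as much or more; what is counted is how the change of level carries through a pair, not the error of either level. The gap of this pair moves by 0.3 kcal/mol, which lies within the 0.6 kcal/mol of eight in ten; the order of the two holds, with the 1,3-dioxolan-2-yl member the lower at M06-2X/def2-TZVP as at ωB97M-V/def2-TZVP.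

How often such an estimate holds was counted on some computed cases of the class; for further cases it may hold less often.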